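The question: for the step `O=C1CC[N+:7](=[CH2:9])[N-:5]1.COC(=O)C[C:2]#[CH:6]>>COC(=O)C[C:2]1=[CH:6][CH2:9][N:7]2CCC(=O)[N:5]21`, how high is the barrier, how long are the two forming bonds at the saddle point, and where on the path does that saddle point stand?

The forecaster could see the structures, the bonds that change, the level, the medium and what was asked, but it could see no number of the calculation. As drawn, from left to right, this step is a 1,3-dipolar cycloaddition of an azomethine imine to an alkyne. Partner A is `[CH2:9]=[N+:7]1CCC(=O)[N-:5]1`, which bears N5, N7 and C9, and partner B is `[CH:6]#[C:2]CC(=O)OC`, which bears C2 and C6.

The ring of partner A has five atoms and carries a carbonyl group. N5 and N7 are neighbours in that ring, and C9 is the methylene end double-bonded to N7. The drawing puts a formal positive charge on N7 and a formal negative charge on N5. In partner B, C6 is the terminal carbon of the triple bond, and C2 carries the methylene group that leads to the methyl ester. Two bonds form, C9-C6 and N5-C2. C9-N7 drops to a single bond, and the triple bond C6-C2 is drawn double in the product. The product is drawn with two five-membered rings.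

The forecaster reasoned that a triple bond with no conjugation would give only a moderate frontier orbital match. It thought the ester group would act only as a weak inductive acceptor from its place one methylene away from C2. It reasoned that the ring of partner A would lower the reactivity of the dipole, and that both effects should push the barrier upward. The forecaster judged that the methylene carbon C9 and the terminal carbon C6 would meet at small cost, and that C9-C6 should be the shorter bond at the saddle point. It expected N5-C2 to stay the longer one, since the ester arm on C2 would shield that carbon. The forecaster pictured both bonds still long and the alkyne only partly rehybridized, which should make the transition state central.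

Now the calculation. The level is ωB97M-V/def2-TZVP//B3LYP-D3(BJ)/def2-SVP in the gas phase, the energies are given in electronic energy and a barrier is counted from the complex of the two partners, unless something else is named. The path runs in one stage. Keeping the structures of the saddle point and of the minima on both sides as B3LYP-D3(BJ)/def2-SVP gave them, the barrier in electronic energy above the complex of the two partners in the gas phase is 13.4 kcal/mol at B3LYP-D3(BJ)/def2-SVP, 12.1 kcal/mol at B3LYP-D3(BJ)/6-31G(d), 16.2 kcal/mol at M06-2X/6-311+G(d,p), 17.0 kcal/mol at M06-2X/def2-TZVP and 16.3 kcal/mol at ωB97M-V/def2-TZVP. The blind forecast of 19.0 kcal/mol for the barrier in electronic energy above the complex of the two partners at ωB97M-V/def2-TZVP//B3LYP-D3(BJ)/def2-SVP in the gas phase proved 2.7 kcal/mol too high. Over the whole step the calculation has a -49.7 kcal/mol reaction energy in electronic energy between the minima at the two ends of the path at ωB97M-V/def2-TZVP//B3LYP-D3(BJ)/def2-SVP in the gas phase.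

Next comes the geometry. The optimised saddle point has a C9-C6 distance of 2.11 Å at the transition state. On that distance, the forecast of 2.20 Å for C9-C6 proved 0.09 Å too long, which counts as a hit. The second forming bond appears with an N5-C2 distance of 2.39 Å. The forecast of 2.35 Å for N5-C2 proved 0.04 Å too short, which counts as a hit. The product structure closes these bonds with a C9-C6 distance of 1.51 Å at the product end of the path and an N5-C2 distance of 1.40 Å.

The last part of the question concerns the position of the saddle point. The bond orders are of Wiberg's kind, in the IAO basis and the charges are IAO charges, at B3LYP-D3(BJ)/def2-SVP. The saddle point carries a bond order of 0.38 for C9-C6 at the transition state and a bond order of 0.22 for N5-C2. For the two drawn multiple bonds it has a bond order of 1.38 for C9-N7 and a bond order of 2.50 for C6-C2. C9-C6 stands at 37% of its change in bond order, and N5-C2 stands at 20% of its change in bond order. On average the two forming bonds stand at 29% of their change in bond order. The blind forecast that the transition state would be central does not hold: the saddle point is early.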